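How do I read this step, atom by atom, and what comes off the ring?

Begin with the drawing, `COC(=O)c1ccc([C:3]2=[C:4](C#N)[C@@H:5]3O[C@H:1]2[CH:6]=[CH:2]3)cc1>>COC(=O)c1ccc(-[c:3]2[c:4](C#N)[cH:5]o[cH:1]2)cc1.[CH:2]#[CH:6]`, and with the groups at the reacting atoms: C3 carries a phenyl ring with a methyl ester para to the point of attachment, and C4 carries a cyano group.

The step drawn here, read from left to right, is a retro-Diels-Alder loss of an alkyne from a 7-oxanorbornadiene to a furan.

The reactant is a bicycle. An oxygen atom bridges C1 and C5, each of which carries one hydrogen, and two carbon links span the same pair of atoms: one through C3 and C4, the other through C6 and C2. Each link holds a double bond, C4-C3 in the substituted link and C6-C2 in the unsubstituted one, where each carbon carries one hydrogen.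

Two bonds break: C5-C2 and C1-C6. No pair of atoms that is unbonded in the reactant is bonded on the product side, so all the new bonding lies in bonds that are already drawn. C5-C4 rises to a double bond. C3-C1 rises to a double bond. C4-C3 drops to a single bond. C6-C2, double in the reactant, is triple in the product.

The product side holds two separate molecules. One is acetylene, made up of C2, C6 and their hydrogens. The other is the furan, whose five-membered ring has four carbons and one oxygen.

Everything here is at B3LYP-D3(BJ)/def2-SVP in the gas phase, the geometries and harmonic frequencies too; in this class one molecule becomes two; both reaction energies are taken between the separate, relaxed molecules of the two sides, the reactant side's energy being taken off the product side's. In electronic energy the reaction energy is 19.4 kcal/mol, with zero-point energy 15.1 kcal/mol: this step's correction comes to -4.3 kcal/mol. Every vibration keeps some energy even at absolute zero, its zero-point energy; one molecule ends as two, so some vibrations have turned into free motion, and the product side holds less zero-point energy. Whatever the class, over 8,144 computed steps in which one molecule becomes two, the largest with 24 non-hydrogen atoms, the correction has a median of -3.8 kcal/mol, and four in five lie between -5.0 kcal/mol and -2.4 kcal/mol; where no class is known, take 3.8 kcal/mol off the electronic reaction energy and keep a margin of 1.4 kcal/mol. In this one class 242 steps are counted: median correction -3.8 kcal/mol, four fifths of them between -4.4 kcal/mol and -3.0 kcal/mol; this step lies inside that range. For a further step of the class: take 3.8 kcal/mol off its electronic reaction energy to obtain the one with zero-point energy; margin 0.8 kcal/mol (how far that range reaches from its median); it is the correction's spread that the margin measures: how accurate the reaction energy is at this level is another matter. On this step, by the count of molecules alone, 19.4 kcal/mol less 3.8 kcal/mol gives 15.6 kcal/mol, 0.5 kcal/mol from the computed 15.1 kcal/mol: inside the count's margin of 1.4 kcal/mol. The class's rule on this step: 19.4 kcal/mol less 3.8 kcal/mol gives 15.6 kcal/mol, 0.5 kcal/mol from the computed 15.1 kcal/mol, inside the class's margin of 0.8 kcal/mol; of the two rules neither lands nearer.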